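The forecaster had before it the two drawn structures, the list of bonds that change, and the method to be used; it had no energy, no geometry and no bond order. The reactant is `CC(=O)NN(C)N=O`, the product `CN1NC1(C)ON=O`, and the labelled reaction reads `C[C:2](N[N:9](C)[N:5]=O)=[O:6]>>C[C:2]1([O:6][N:5]=O)N[N:9]1C`. From the drawings alone the bookkeeping is clear. N9 carries a methyl group and the nitroso nitrogen N5. N9-N5 breaks, N5-O6 forms, and N9-C2 forms, so a three-membered ring of C2, N9 and the unsubstituted nitrogen closes. C2-O6 drops to a single bond. The reacting atoms C2, O6, N5 and N9 make up a ring of four atoms at the transition state.

The forecaster reasoned that the nitrogen-nitrogen bond of the nitrosamine unit would have partial double-bond character and would be expensive to give up. It reasoned that the small ring of the product would be costly, and that the delocalization of the acyl hydrazide would be lost as well. The forecaster concluded that the product should lie high above the reactant and that the transition state should look like the product. The forecaster judged the carbonyl oxygen to be a poor nucleophile, so that the nitroso group would have nothing to win from the transfer. It expected the cleavage at N9 to be almost complete at the saddle point. It expected the new bond to oxygen to trail the cleavage and so to remain somewhat stretched.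

The geometry comes before the energies. The calculation gives an N9-N5 distance of 1.35 Å at the reactant end of the path, and at the saddle point it gives lengths of 1.56 Å for N9-C2 and 2.15 Å for N5-O6 and 1.85 Å for N9-N5 at the transition state. At the other end of the path the new bonds settle at an N9-C2 distance of 1.42 Å at the product end of the path and an N5-O6 distance of 1.42 Å. For the extent of bonding, by bond order is meant the Wiberg bond order in the IAO basis, by charge the IAO charge, at B3LYP-D3(BJ)/def2-SVP. The calculation gives an N9-N5 bond order of 0.55 at the transition state and an N5-O6 bond order of 0.27. On that scale, N9-N5 has made 56% of its change in bond order, and N5-O6 has made 27% of its change in bond order. For the ring closure, N9-C2 has made 70% of its change in bond order. Over the whole set, the three forming and breaking bonds have made 51% of their change in bond order on average.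

For the energies, what follows is electronic energy at ωB97M-V/def2-TZVP on geometries from B3LYP-D3(BJ)/def2-SVP in the gas phase wherever nothing else is named, with each barrier counted from the minimum at the reactant end of the path. The calculation gives a reaction energy of 42.8 kcal/mol in electronic energy between the minima at the two ends of the path at ωB97M-V/def2-TZVP//B3LYP-D3(BJ)/def2-SVP in the gas phase. For the climb to the saddle point it gives a barrier of 66.0 kcal/mol in electronic energy above the minimum at the reactant end of the path at ωB97M-V/def2-TZVP//B3LYP-D3(BJ)/def2-SVP in the gas phase.

The verdicts can now be taken item by item. On the energy, the blind forecast of 55.0 kcal/mol for the barrier in electronic energy above the minimum at the reactant end of the path at ωB97M-V/def2-TZVP//B3LYP-D3(BJ)/def2-SVP in the gas phase came out 11.0 kcal/mol too low. On the place of the saddle point along the path, the blind forecast that the transition state would be late does not hold: the transition state is central. On the breaking bond, the blind forecast of 2.10 Å for N9-N5 at the transition state came out 0.25 Å too long. On the bond to oxygen, the forecast of 1.75 Å for N5-O6 came out 0.40 Å too short.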